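How high is the barrier of the step `COc1cccc([C:8]2=[C:6](C)[CH2:3][S@@:2](=O)[O:4][CH2:1]2)c1>>COc1cccc([C:8]([C:6](C)=[CH2:3])=[CH2:1])c1.O=[S:2]=[O:4]`, and what does the word barrier stand for there?

Two bonds have to break, C3-S2 and C1-O4. C3-C6 rises to a double bond, C8-C1 rises to a double bond, O4-S2 rises to a double bond, and C6-C8 drops to a single bond. The six-membered ring of the reactant `COc1cccc(C2=C(C)C[S@@](=O)OC2)c1` opens into the diene `C=C(C)C(=C)c1cccc(OC)c1` and `O=S=O`. The step drawn here, read from left to right, is a retro-hetero-Diels-Alder loss of sulfur dioxide from a sultine to a diene.

How high does the saddle point stand above the reactant? How far does that height move from one kind of energy to the next? How far does it move from one level of theory to the next, on the same geometries? And where does the step end?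

Barriers are counted from the reactant at its lowest located minimum; unless something else is named they are given in electronic energy, in the gas phase, at ωB97M-V/def2-TZVP//B3LYP-D3(BJ)/def2-SVP. The transition state computed for this step is the exo one; the endo one lies lower in energy. For this saddle point the calculation gives a barrier in electronic energy above the reactant at its lowest located minimum at ωB97M-V/def2-TZVP//B3LYP-D3(BJ)/def2-SVP in the gas phase that comes to 26.8 kcal/mol.

Zero-point energy is the vibrational energy that a molecule retains in its lowest vibrational state. With this term included, the step has a barrier in electronic energy with zero-point energy above the reactant at its lowest located minimum at ωB97M-V/def2-TZVP//B3LYP-D3(BJ)/def2-SVP in the gas phase that comes to 25.0 kcal/mol. On the geometry's own level, going from electronic energy to electronic energy with zero-point energy at B3LYP-D3(BJ)/def2-SVP in the gas phase lowers the barrier, counted from the reactant at its lowest located minimum, by 1.8 kcal/mol.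

Enthalpy is the next kind of energy, and here the step shows a barrier in enthalpy above the reactant at its lowest located minimum at ωB97M-V/def2-TZVP//B3LYP-D3(BJ)/def2-SVP in the gas phase that comes to 25.1 kcal/mol. The matching shift is plain as well: going from electronic energy to enthalpy at B3LYP-D3(BJ)/def2-SVP in the gas phase lowers the barrier, counted from the reactant at its lowest located minimum, by 1.7 kcal/mol.

Free energy comes next, and the harmonic treatment yields a barrier in free energy (harmonic, 1 atm) above the reactant at its lowest located minimum at ωB97M-V/def2-TZVP//B3LYP-D3(BJ)/def2-SVP in the gas phase that comes to 25.4 kcal/mol. Beside it stands the shift for this kind: going from electronic energy to free energy (harmonic, 1 atm) at B3LYP-D3(BJ)/def2-SVP in the gas phase lowers the barrier, counted from the reactant at its lowest located minimum, by 1.4 kcal/mol.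

The treatment of low modes is the next choice, and the step then has a barrier in free energy (low modes after Grimme, 1 atm) above the reactant at its lowest located minimum at ωB97M-V/def2-TZVP//B3LYP-D3(BJ)/def2-SVP in the gas phase that comes to 25.1 kcal/mol. Its shift reads as follows in full: going from electronic energy to free energy (low modes after Grimme, 1 atm) at B3LYP-D3(BJ)/def2-SVP in the gas phase lowers the barrier, counted from the reactant at its lowest located minimum, by 1.7 kcal/mol.

The standard state remains. The harmonic treatment now yields a barrier in free energy (harmonic, 1 M) above the reactant at its lowest located minimum at ωB97M-V/def2-TZVP//B3LYP-D3(BJ)/def2-SVP in the gas phase that comes to 25.4 kcal/mol, and going from electronic energy to free energy (harmonic, 1 M) at B3LYP-D3(BJ)/def2-SVP in the gas phase lowers the barrier, counted from the reactant at its lowest located minimum, by 1.4 kcal/mol. With the low modes treated as before, the step has a barrier in free energy (low modes after Grimme, 1 M) above the reactant at its lowest located minimum at ωB97M-V/def2-TZVP//B3LYP-D3(BJ)/def2-SVP in the gas phase that comes to 25.1 kcal/mol, and going from electronic energy to free energy (low modes after Grimme, 1 M) at B3LYP-D3(BJ)/def2-SVP in the gas phase lowers the barrier, counted from the reactant at its lowest located minimum, by 1.7 kcal/mol.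

Now the geometries stay and the level of theory varies. Side by side, the barrier in electronic energy above the reactant at its lowest located minimum in the gas phase, always with the saddle point and the minima on both sides as optimised at B3LYP-D3(BJ)/def2-SVP, comes to 21.5 kcal/mol at B3LYP-D3(BJ)/def2-SVP, 20.8 kcal/mol at B3LYP/6-31G(d), 20.5 kcal/mol at B3LYP-D3(BJ)/6-31G(d), 27.1 kcal/mol at M06-2X/def2-TZVP and 26.8 kcal/mol at ωB97M-V/def2-TZVP. Taking the geometry's own level as the reference, going from B3LYP-D3(BJ)/def2-SVP to B3LYP/6-31G(d)//B3LYP-D3(BJ)/def2-SVP, in electronic energy in the gas phase, moves the barrier, counted from the reactant at its lowest located minimum, by 0.7 kcal/mol, which counts as about the same. With the dispersion term kept on the same basis set, going from B3LYP-D3(BJ)/def2-SVP to B3LYP-D3(BJ)/6-31G(d)//B3LYP-D3(BJ)/def2-SVP, in electronic energy in the gas phase, moves the barrier, counted from the reactant at its lowest located minimum, by 1.0 kcal/mol, which counts as about the same. The last comparison concerns a different functional and basis set: going from B3LYP-D3(BJ)/def2-SVP to M06-2X/def2-TZVP//B3LYP-D3(BJ)/def2-SVP, in electronic energy in the gas phase, raises the barrier, counted from the reactant at its lowest located minimum, by 5.6 kcal/mol.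

Where does the step lead? The path ends with a 6.9 kcal/mol reaction energy in electronic energy between the minima at the two ends of the path at B3LYP-D3(BJ)/def2-SVP in the gas phase. It also shows a 4.4 kcal/mol reaction energy in electronic energy between the minima at the two ends of the path at ωB97M-V/def2-TZVP//B3LYP-D3(BJ)/def2-SVP in the gas phase.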